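A: Seeing `C1(=O)CS[C@H](c2cccc(C(NCCCCc3ccccc3)=O)c2)N1c1cccc([C:6]#[CH:2])c1.C1CCCCC1[N:3]=[N+:8]=[N-:4]>>C(Cc1ccccc1)CCNC(c1cc([C@@H]2N(C(CS2)=O)c2cc(-[c:6]3[cH:2][n:4][n:8][n:3]3C3CCCCC3)ccc2)ccc1)=O`, the forecaster thought that the alkyne carried no strong acceptor and that the azide was a simple alkyl azide.

B: What does the step make?

A: Read left to right, the step is a cycloaddition of an azide to a terminal alkyne that gives the 1,5-triazole.

B: Which atoms join?

A: C2-N4 and C6-N3 form. C2 is the terminal alkyne carbon and N4 the terminal azide nitrogen. C6 bears the aryl ring and N3 the cyclohexyl group.

B: And the rest of the substrate?

A: The thiazolidinone ring, the amide and the phenylbutyl chain stand the same on both sides of the arrow.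

B: What did the forecaster make of the cost?

A: It reasoned that no strong donor-acceptor interaction would lower the barrier. The forecaster thought that bending both partners would be the main cost. It expected the azide to lose its linearity and the alkyne its straight geometry.

B: Was anything added on top of that?

A: The forecaster reasoned that the cyclohexyl group would come close to the aryl group on C6; that should add some penalty.

B: What about the two distances at the transition state?

A: The forecaster reasoned that C2 could approach the small terminal N4 closely, and that C2-N4 should run ahead.

B: And the other bond?

A: The forecaster judged that C6-N3 joined two substituted centres, and that the aryl and cyclohexyl groups should hold it back. It reasoned that the aryl group could stabilise charge building at C6 without a tight bond.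

B: Now to the calculation. What stands behind its numbers?

A: Behind structures and energies stands OrbMol v2 (a neural network potential). The potential aims to copy ωB97M-V/def2-TZVPD. Energies and geometries both carry a correction from a small network trained on related steps at the potential's target DFT level. The zero is the two partners' complex, in gas-phase electronic energy.

B: How high is the climb?

A: This step has a barrier that comes to 24.5 kcal/mol. The blind forecast of 24.0 kcal/mol for the barrier lies 0.5 kcal/mol under the calculated value. Only one starting arrangement and conformer of the partners was followed.

B: And the energy of the whole step?

A: The calculation arrives at a -67.8 kcal/mol reaction energy, from start to end of the path.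

B: What do the new bonds measure in the product?

A: The new ring carries a C2-N4 distance of 1.35 Å at the path's end and C6-N3 at 1.36 Å at the product end.

B: Back to the saddle point. How far have the bonds changed there?

A: GFN2-xTB yielded charges and Wiberg bond orders. The new bonds show a bond order of 0.32 for C2-N4 in the transition state and a bond order of 0.24 for C6-N3. The bonds of the two partners show a bond order of 2.51 for C2-C6, a bond order of 1.51 for N3-N8 and a bond order of 2.02 for N8-N4.

B: What is the distance for the terminal pair of atoms?

A: The computed structure has C2-N4 at 2.08 Å in the transition state. The forecast of 2.05 Å for C2-N4 is 0.03 Å shorter than the calculated value.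

B: And for the pair that bears the aryl and cyclohexyl groups?

A: The same structure places C6-N3 at 2.14 Å at the saddle. The guess of 2.30 Å for C6-N3 is 0.16 Å longer than the calculated value.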